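What does one see first in `C[C:9]#[C:2][N:5](C)[C:6](C)=O` and `C[C:9](=[C:2]=[N:5]C)[C:6](C)=O`? The forecaster thought at once of an acetyl group moving from nitrogen to the remote alkyne carbon. The drawn structures say the same in bonds: C6-N5 breaks and C6-C9 forms, and the reacting atoms C9, C2, N5 and C6 make a ring of four atoms at the transition state.

How costly should such a passage be? The forecaster reasoned that the lone pair on nitrogen would push electron density through the alkyne toward C9. It reasoned that C9 would therefore be the natural partner for the carbonyl carbon C6. The same push was expected to make the stretching of C6-N5 cheaper. Against that, the forecaster argued that C6 would have to bridge across a linear unit and bend it. It expected the carbonyl carbon to become roughly tetrahedral while partly bonded to both ends. The methyl group on C9 was expected to get in the way of the acetyl group a little and to offer scant electronic help. From these opposing considerations the forecaster inferred its value for the barrier.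

And where on the path should the saddle point lie? The forecaster thought that the conjugated acetyl group would stabilise the product somewhat. It assumed that the cost of the bridged geometry would shape the transition state all the same. It therefore expected a central transition state, and it expected the forming bond to be somewhat longer there than the breaking one.

What has to be known first is the geometry. One reference is needed for each bond. The optimised structures have C6-N5 at 1.40 Å at the reactant end of the path, and, for the new bond, C6-C9 at 1.48 Å at the product end of the path. How long is the new bond at the saddle point? The calculation finds C6-C9 at 2.16 Å at the transition state. On that distance, the forecast of 2.05 Å for C6-C9 is 0.11 Å shorter than the calculated value and counts as a hit. What of the bond to nitrogen? The same structure shows C6-N5 at 2.04 Å. The forecast of 1.85 Å for C6-N5 is 0.19 Å shorter than the calculated value.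

Lengths alone do not say how far each bond has come, and that needs a definition: the charges are IAO charges and the bond orders are of Wiberg's kind, in the IAO basis. By this count, C6-C9 has made 23% of its change in bond order at the transition state, and C6-N5 has made 73% of its change in bond order. The two bonds that only change their order are present as N5-C2 with a bond order of 1.35 and C9-C2 with a bond order of 2.15. For the pair that forms and breaks, the two forming and breaking bonds have made 48% of their change in bond order on average. As to the place of the saddle point on the path, the blind forecast that the transition state would be central holds: the saddle point is central.

Does charge move as the acetyl group travels? On nitrogen the computed values are a charge of -0.15 e on N5 at the reactant end of the path and a charge of -0.35 e on N5 at the transition state. For the receiving carbon they are a charge of -0.09 e on C9 at the reactant end of the path and a charge of -0.15 e on C9 at the transition state.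

The remaining questions concern energy, and a convention comes before any value: what follows is electronic energy at B3LYP-D3(BJ)/def2-SVP in the gas phase wherever nothing else is named, with each barrier counted from the minimum at the reactant end of the path. What separates the two ends of the path? The ketenimine side comes out with a -6.7 kcal/mol reaction energy in electronic energy between the minima at the two ends of the path at B3LYP-D3(BJ)/def2-SVP in the gas phase. Does the height of the saddle point depend on the functional? Single points on the same geometries give a 63.9 kcal/mol barrier in electronic energy above the minimum at the reactant end of the path at M06-2X/def2-TZVP//B3LYP-D3(BJ)/def2-SVP in the gas phase. The second check yields a 63.7 kcal/mol barrier in electronic energy above the minimum at the reactant end of the path at ωB97M-V/def2-TZVP//B3LYP-D3(BJ)/def2-SVP in the gas phase. At the level of the geometry itself the climb is a 63.6 kcal/mol barrier in electronic energy above the minimum at the reactant end of the path at B3LYP-D3(BJ)/def2-SVP in the gas phase. Set against this value, the blind forecast of 38.0 kcal/mol for the barrier in electronic energy above the minimum at the reactant end of the path at B3LYP-D3(BJ)/def2-SVP in the gas phase lies 25.6 kcal/mol under the calculated value.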